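I list the bonds to make and break in `CC(=O)[CH:8]=[N+:9]=[N-:3].C[C:6]#[C:1]CO>>CC(=O)[C@@H:8]1[N:9]=[N:3][C:6](C)=[C:1]1CO`. C8-C1 forms and N3-C6 forms. Those are the two new bonds, and the drawing shows no bond cut outright. C8-N9 drops to a single bond. C1-C6 is drawn triple on the left and double on the right. The product ring has five atoms as drawn: C8, N9, N3, C6 and C1. C6 carries the methyl group, C1 the hydroxymethyl group, and C8 the acetyl group and its hydrogen.

As drawn, from left to right, this step is a 1,3-dipolar cycloaddition of a diazo compound to an alkyne.

Now the saddle point of this step. Its reacting atoms form a ring of five atoms, and the carbonyl group on C8 is s-trans. The saddle point and the minima on both sides were optimised at B3LYP-D3(BJ)/def2-SVP, in gas phase. The other two levels, M06-2X/6-31G(d) and M06-2X/6-311+G(d,p), are single points on those geometries. I have two questions. How high is the barrier at each level? And how far does each single point stand from the level of the geometry?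

Unless something else is named, an energy here is an electronic energy at B3LYP-D3(BJ)/def2-SVP in the gas phase and a barrier is counted from the separated molecules. I begin where the geometry was found, and the calculation gives a 9.1 kcal/mol barrier at B3LYP-D3(BJ)/def2-SVP in the gas phase, in electronic energy, above the separated molecules. I take the first single point next, and it yields an 11.9 kcal/mol barrier at M06-2X/6-31G(d)//B3LYP-D3(BJ)/def2-SVP in the gas phase, in electronic energy, above the separated molecules. The second single point brings a 15.2 kcal/mol barrier at M06-2X/6-311+G(d,p)//B3LYP-D3(BJ)/def2-SVP in the gas phase, in electronic energy, above the separated molecules.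

Now the whole step, from the two starting molecules to `CC(=O)[C@@H]1N=NC(C)=C1CO`. I start again with the level of the optimisation, which has a -51.5 kcal/mol reaction energy at B3LYP-D3(BJ)/def2-SVP in the gas phase, in electronic energy, between the separate, relaxed molecules of the two sides. The first single point yields a -56.1 kcal/mol reaction energy at M06-2X/6-31G(d)//B3LYP-D3(BJ)/def2-SVP in the gas phase, in electronic energy, between the separate, relaxed molecules of the two sides. The second brings a -50.0 kcal/mol reaction energy at M06-2X/6-311+G(d,p)//B3LYP-D3(BJ)/def2-SVP in the gas phase, in electronic energy, between the separate, relaxed molecules of the two sides.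

That leaves my second question, and I keep the order I have used so far. From B3LYP-D3(BJ)/def2-SVP to M06-2X/6-31G(d)//B3LYP-D3(BJ)/def2-SVP the barrier, counted from the separated molecules, rises by 2.8 kcal/mol; both barriers are in electronic energy in the gas phase. From B3LYP-D3(BJ)/def2-SVP to M06-2X/6-311+G(d,p)//B3LYP-D3(BJ)/def2-SVP the barrier, counted from the separated molecules, rises by 6.1 kcal/mol; both barriers are in electronic energy in the gas phase.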